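Start with the drawing of the reactant, `C=[N:6]/C(O)=[C:4](/C)[C:3](=C)N`. C4 is one end of a carbon-carbon double bond; it carries a methyl group and the carbon C3. C3 is itself part of a small enamine unit: it holds an amino group and a terminal methylene. The other end of the double bond at C4 bears a hydroxyl group and the nitrogen N6, and N6 is doubly bonded to a methylene of its own. C3 and N6 are thus three bonds apart along the chain, with the hydroxyl-bearing carbon and C4 between them.

In the product, `C=[N+:6](/C(O)=[C-:4]/C)[C:3](=C)N`, the whole aminovinyl group has changed places. The C4-C3 bond breaks and the C3-N6 bond forms, all in the same step. N6 now has four bonds as drawn and a formal positive charge, while C4 keeps only its methyl group and the double bond and is drawn with a formal negative charge. A neutral molecule turns into one with separated formal charges.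

How high is the saddle point for moving a carbon group from C4 to N6? What does the product with its two formal charges cost against the reactant? And by how much does the number differ when other levels are applied to the same structures?

A word on conventions comes in here: the level is B3LYP-D3(BJ)/def2-SVP in the gas phase and the energies are given in electronic energy, unless something else is named; a barrier is counted from the minimum at the reactant end of the path.

For the climb from `C=N/C(O)=C(/C)C(=C)N` to the saddle point, keeping the structures of the saddle point and of the minima on both sides as B3LYP-D3(BJ)/def2-SVP gave them, the barrier in electronic energy above the minimum at the reactant end of the path in the gas phase is 86.2 kcal/mol at B3LYP-D3(BJ)/def2-SVP, 85.8 kcal/mol at B3LYP/def2-SVP, 85.5 kcal/mol at M06-2X/def2-TZVP and 85.1 kcal/mol at ωB97M-V/def2-TZVP.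

Next the two ends of the path. At the geometry's own level the calculation finds a reaction energy in electronic energy between the minima at the two ends of the path at B3LYP-D3(BJ)/def2-SVP in the gas phase that comes to 71.4 kcal/mol. The version of it that leaves out the dispersion term has a reaction energy in electronic energy between the minima at the two ends of the path at B3LYP/def2-SVP//B3LYP-D3(BJ)/def2-SVP in the gas phase that comes to 71.4 kcal/mol. The third level returns a reaction energy in electronic energy between the minima at the two ends of the path at M06-2X/def2-TZVP//B3LYP-D3(BJ)/def2-SVP in the gas phase that comes to 70.9 kcal/mol. The fourth yields a reaction energy in electronic energy between the minima at the two ends of the path at ωB97M-V/def2-TZVP//B3LYP-D3(BJ)/def2-SVP in the gas phase that comes to 70.6 kcal/mol.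

Now the shifts of the barrier against the level of the geometry, in the same order. Going from B3LYP-D3(BJ)/def2-SVP to B3LYP/def2-SVP//B3LYP-D3(BJ)/def2-SVP, in electronic energy in the gas phase, moves the barrier, counted from the minimum at the reactant end of the path, by 0.4 kcal/mol, which counts as about the same. Going from B3LYP-D3(BJ)/def2-SVP to M06-2X/def2-TZVP//B3LYP-D3(BJ)/def2-SVP, in electronic energy in the gas phase, moves the barrier, counted from the minimum at the reactant end of the path, by 0.7 kcal/mol, which counts as about the same. Going from B3LYP-D3(BJ)/def2-SVP to ωB97M-V/def2-TZVP//B3LYP-D3(BJ)/def2-SVP, in electronic energy in the gas phase, lowers the barrier, counted from the minimum at the reactant end of the path, by 1.1 kcal/mol.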